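`CC/[CH:8]=[CH:2]/[CH:9]=[CH2:4].O=[N+]([O-])[C:6]#[C:3]C(F)(F)F>>CC[C@@H:8]1[CH:2]=[CH:9][CH2:4][C:6]([N+](=O)[O-])=[C:3]1C(F)(F)F`

`O=[N+]([O-])/[CH:8]=[CH:2]/[CH:9]=[CH2:4].O=[N+]([O-])[C:6]#[C:3]C(F)(F)F>>O=[N+]([O-])[C@@H:8]1[CH:2]=[CH:9][CH2:4][C:6]([N+](=O)[O-])=[C:3]1C(F)(F)F`

The two reactions drawn here belong to one class: read from left to right, each is a Diels-Alder reaction with an alkyne as the dienophile.

The ethyl member carries an ethyl group on C8 of the diene, and the nitro member carries a nitro group on that same atom; nothing else differs between the two drawings. Each diene is an open chain of four carbons, C8, C2, C9 and C4, with double bonds between C8 and C2 and between C9 and C4, and a single bond between C2 and C9. C4 is a bare methylene end. The partner is the same alkyne in both members: C6 and C3 are joined by a triple bond, C6 bears a nitro group, and C3 bears a trifluoromethyl group.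

In both reactions two bonds form, C4-C6 and C8-C3, and the drawing marks none as breaking. C2-C8 drops to a single bond, C4-C9 drops to a single bond, and C9-C2 rises to a double bond. C6-C3, triple in the alkyne, is drawn double in the product. The changed group stands directly on a reacting atom: C8 is the diene end that gains the new bond to C3.

Each product is a six-membered carbon ring, running C8, C2, C9, C4, C6, C3, with its two double bonds at C9-C2 and C6-C3. C4 is now a ring methylene, and C8 is a drawn stereocentre holding its ethyl or nitro group and one hydrogen. The product of the nitro member has two nitro groups, on C8 and C6; the product of the ethyl member has one, on C6.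

The kind of energy and the medium stay the same throughout: electronic energy, in the gas phase; two barriers that lie 1.0 kcal/mol or less apart count as too close to call; the energies at both levels rest on the geometries optimised at B3LYP-D3(BJ)/def2-SVP; a barrier means, for both members, the height above the separated molecules.

At B3LYP/def2-SVP the barrier is 11.9 kcal/mol for the ethyl member and 18.1 kcal/mol for the nitro member, a gap of 6.2 kcal/mol with the ethyl member as the lower.

At B3LYP-D3(BJ)/def2-SVP, the ethyl member has a barrier of 2.5 kcal/mol and the nitro member one of 8.5 kcal/mol; the ethyl member's is the lower by 6.0 kcal/mol.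

Between B3LYP/def2-SVP and B3LYP-D3(BJ)/def2-SVP the two barriers move by -9.4 kcal/mol (the ethyl member) and -9.6 kcal/mol (the nitro member); the nitro member's barrier less the ethyl member's makes a gap of +6.2 kcal/mol before the change and of +6.0 kcal/mol after, a move of 0.2 kcal/mol.

Among 97 counted pairs that 133 reactions of the class form, the sizes of the moves have these medians: 9.0 kcal/mol for a barrier, 0.3 kcal/mol for a gap; for eight of ten gaps the move is 0.8 kcal/mol or less; the order that is called at B3LYP/def2-SVP, in 59 pairs, stands at B3LYP-D3(BJ)/def2-SVP in 54, is turned round in none and is too close to call in 5; the count takes in this pair too.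

Where a further pair of the class comes in, the gap at B3LYP/def2-SVP stands for the gap at B3LYP-D3(BJ)/def2-SVP, give or take 0.8 kcal/mol in eight cases of ten; a single barrier is another matter: its median move, 9.0 kcal/mol, is at least twice the gap's, 0.3 kcal/mol; none of these numbers says how accurate either level is.

The gap of this pair moves by 0.2 kcal/mol, which lies within the 0.8 kcal/mol that covers eight cases of ten; the ethyl member has the lower barrier at B3LYP/def2-SVP and at B3LYP-D3(BJ)/def2-SVP alike: the order holds.

How often such an estimate holds was counted on some computed cases of the class; for further cases it may hold less often.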